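Notes to self on what the barrier of this cycloaddition means. Start from the drawings. The diene `Cl[C:4]1=[CH:2][CH:9]=[CH:1]C1` is a five-membered ring; C4 carries the chlorine, and C1 is the other diene end, next to the ring methylene. The alkene partner `O=C/[CH:6]=[CH:3]/C(F)(F)F` has the aldehyde group on C6 and the trifluoromethyl group on C3. C4-C3 forms and C1-C6 forms, which gives `O=C[C@@H:6]1[C@@H:1]2C[C@@:4](Cl)([CH:2]=[CH:9]2)[C@H:3]1C(F)(F)F` with the chlorine at a bridgehead. The reacting atoms make a ring of six at the saddle point, and the approach is exo with the enal s-cis.

The forecaster reasoned that the aldehyde and trifluoromethyl groups both pull electrons from the alkene, so the addition should be easy. The forecaster thought the chlorine would deactivate the diene only mildly. It reasoned that the ring locks the diene in its reactive shape, so no conformational price would be paid. For the exo approach it expected opposing effects and a barrier somewhat above that of the best approach. The forecaster argued that trading two pi bonds for two sigma bonds should release plenty of energy.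

Convention before any energy: barriers are counted from the separated molecules; unless something else is named they are given in electronic energy, in the gas phase, at ωB97M-V/def2-TZVP//B3LYP-D3(BJ)/def2-SVP. For the climb to the saddle point the calculation finds an 11.0 kcal/mol barrier in electronic energy above the separated molecules at ωB97M-V/def2-TZVP//B3LYP-D3(BJ)/def2-SVP in the gas phase. The blind forecast of 17.0 kcal/mol for the barrier in electronic energy above the separated molecules at ωB97M-V/def2-TZVP//B3LYP-D3(BJ)/def2-SVP in the gas phase came out 6.0 kcal/mol too high. On the other side of the hill, the blind forecast of -30.0 kcal/mol for the reaction energy in electronic energy between the separate, relaxed molecules of the two sides at ωB97M-V/def2-TZVP//B3LYP-D3(BJ)/def2-SVP in the gas phase came out 3.0 kcal/mol too high.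

Now the kinds of energy, one after another. With vibrations at their ground level included I get a 12.8 kcal/mol barrier in electronic energy with zero-point energy above the separated molecules at ωB97M-V/def2-TZVP//B3LYP-D3(BJ)/def2-SVP in the gas phase. Next comes a 12.0 kcal/mol barrier in enthalpy above the separated molecules at ωB97M-V/def2-TZVP//B3LYP-D3(BJ)/def2-SVP in the gas phase. The free energy of activation is the free-energy difference between the saddle point and the starting molecules, thermal and entropy terms included, at a stated temperature and standard state. In its plainest form that is a 27.2 kcal/mol barrier in free energy (harmonic, 1 atm) above the separated molecules at ωB97M-V/def2-TZVP//B3LYP-D3(BJ)/def2-SVP in the gas phase. Treating the low modes differently leads to a 27.5 kcal/mol barrier in free energy (low modes after Grimme, 1 atm) above the separated molecules at ωB97M-V/def2-TZVP//B3LYP-D3(BJ)/def2-SVP in the gas phase. Changing the standard state as well leaves a 25.6 kcal/mol barrier in free energy (low modes after Grimme, 1 M) above the separated molecules at ωB97M-V/def2-TZVP//B3LYP-D3(BJ)/def2-SVP in the gas phase.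

Then the level, same geometries throughout: keeping the structures of the saddle point and of the minima on both sides as B3LYP-D3(BJ)/def2-SVP gave them, the barrier in electronic energy above the separated molecules in the gas phase is 3.9 kcal/mol at B3LYP-D3(BJ)/def2-SVP, 10.2 kcal/mol at B3LYP-D3(BJ)/def2-TZVP, 5.8 kcal/mol at M06-2X/6-31G(d), 10.9 kcal/mol at M06-2X/def2-TZVP and 11.0 kcal/mol at ωB97M-V/def2-TZVP. For the basis set change alone, set against B3LYP-D3(BJ)/def2-SVP, B3LYP-D3(BJ)/def2-TZVP//B3LYP-D3(BJ)/def2-SVP raises the barrier, counted from the separated molecules, by 6.3 kcal/mol, both in electronic energy in the gas phase. Solvent models come at the end of the list: going from the gas phase to the SMD (solvation model based on density) continuum model of acetonitrile at B3LYP-D3(BJ)/def2-SVP, in electronic energy, raises the barrier, counted from the separated molecules, by 1.7 kcal/mol. For the second solvent, going from the gas phase to the SMD (solvation model based on density) continuum model of toluene at B3LYP-D3(BJ)/def2-SVP, in electronic energy, raises the barrier, counted from the separated molecules, by 1.7 kcal/mol.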